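`C1CC[CH:3]=[N+:6]([O-:4])C1.c1cc([C:2]#[CH:7])ccn1`

Take nothing on trust, and begin with what can be counted. Five atoms make up the ring in which the bonds change: C3, N6, O4, C2 and C7. Three of them come from one molecule and two from the other, and the drawing says which. The reaction as drawn is `C1CC[CH:3]=[N+:6]([O-:4])C1.c1cc([C:2]#[CH:7])ccn1>>c1cc([C:2]2=[CH:7][C@H:3]3CCCC[N:6]3[O:4]2)ccn1`. The step drawn here, read from left to right, is a 1,3-dipolar cycloaddition of a nitrone to an alkyne.

Read the left side with care. In `C1CC[CH:3]=[N+:6]([O-:4])C1`, C3 carries one hydrogen and is double-bonded to N6. N6 carries the formal plus charge, and O4, bonded to N6, carries the formal minus charge. The ring of that molecule has six members, four of them methylene carbons. In `c1cc([C:2]#[CH:7])ccn1`, C2 and C7 share a triple bond. C7 carries the terminal hydrogen, and C2 carries the pyridine ring, joined through the carbon opposite the ring nitrogen.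

Now the right side, `c1cc([C:2]2=[CH:7][C@H:3]3CCCC[N:6]3[O:4]2)ccn1`. Which bonds differ from the left? Two bonds form, C3-C7 and O4-C2. C3-N6 drops to a single bond. C7-C2 is drawn as a triple bond on the left and as a double bond on the right. The formal charges on N6 and O4 are gone from the drawing.

A drawing compares two ends and leaves the way between them open. So what must be asked? Where on the path does the transition state lie? How high does it stand? How far have the forming bonds come there? What energy separates the two ends?

Before any number, the terms. Unless something else is named, an energy here is an electronic energy at B3LYP-D3(BJ)/def2-SVP in the gas phase and a barrier is counted from the complex of the two partners. By bond order is meant the Wiberg bond order in the IAO basis, by charge the IAO charge.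

Take the two pairs of atoms that must meet: C3 with C7, and O4 with C2. How far apart do they stand at a point on the climb? In the calculation, once 25% of the stretch of the path in which the bonds change lies behind, the electronic energy at B3LYP-D3(BJ)/def2-SVP in the gas phase has come to 10.4 kcal/mol above the complex of the two partners; C3-C7 measures 2.35 Å (bond order 0.17), O4-C2 measures 2.36 Å (0.13).

Where, then, does the transition state lie? By the calculation, the transition state comes at 39% of the stretch of the path in which the bonds change.

How high does it stand? The climb comes out as a 12.3 kcal/mol barrier above the complex of the two partners, in electronic energy at B3LYP-D3(BJ)/def2-SVP in the gas phase. Beside it stands a 14.9 kcal/mol barrier above the complex of the two partners, in electronic energy at ωB97M-V/def2-TZVP//B3LYP-D3(BJ)/def2-SVP in the gas phase.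

How far have the two forming bonds come at that saddle point? At the transition state the two forming bonds stand, on average, at 30% of their change in bond order; under 40% counts as early and over 60% as late, so it is early; the per cent of the stretch measures something else, the place on the way. Along the path the bonds change in one stage.

What do C3-C7 and O4-C2 show beyond the transition state? Here the calculation finds that once 75% of the stretch of the path in which the bonds change lies behind, the electronic energy at B3LYP-D3(BJ)/def2-SVP in the gas phase has come to 6.7 kcal/mol below the complex of the two partners; C3-C7 measures 1.68 Å (bond order 0.86), O4-C2 measures 1.83 Å (0.67).

The point at 75% of that stretch is not the path's end: its energy stands 35.0 kcal/mol above the minimum at the product end of the path. The step as a whole carries a reaction energy that comes to -41.7 kcal/mol between the minima at the two ends of the path, in electronic energy at B3LYP-D3(BJ)/def2-SVP in the gas phase.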